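The diene `[CH2:8]=[CH:1][C:2](=[CH2:7])OC(C)=O` carries an acetoxy group on C2, an inner carbon of the chain that runs from C8 through C1 and C2 to C7; both ends, C8 and C7, are methylene carbons. The alkene `[CH2:3]=[CH:5]C=O` bears an aldehyde group on C5, and its other carbon, C3, is again a methylene end. In the step `CC(=O)O[C:2]([CH:1]=[CH2:8])=[CH2:7].O=C[CH:5]=[CH2:3]>>CC(=O)O[C:2]1=[CH:1][CH2:8][CH2:3][C@@H:5](C=O)[CH2:7]1` two bonds form, C8-C3 and C7-C5. C8-C1, C2-C7 and C3-C5 each drop to a single bond, and C1-C2 rises to a double bond. The product `CC(=O)OC1=CCC[C@@H](C=O)C1` is a cyclohexene. The reacting atoms form a ring of six atoms at the transition state, which is endo, with the aldehyde's carbonyl group s-cis to the C3-C5 double bond.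

From the structures alone, the forecaster reasoned that the oxygen substituent on the diene feeds electron density into the chain and that the aldehyde pulls density out of the alkene. It reasoned that this pairing should bring the barrier below that of an unsubstituted pair. For the reaction energy, the forecaster argued that two pi bonds are exchanged for two sigma bonds, so the ring closure should release much energy.

A convention comes before any energy: unless something else is named, an energy here is an electronic energy at ωB97M-V/def2-TZVP on geometries from B3LYP-D3(BJ)/def2-SVP in the gas phase, and a barrier is counted from the separated molecules. For the saddle point the calculation gives a barrier in electronic energy above the separated molecules at ωB97M-V/def2-TZVP//B3LYP-D3(BJ)/def2-SVP in the gas phase that comes to 15.3 kcal/mol. The blind forecast of 16.0 kcal/mol for the barrier in electronic energy above the separated molecules at ωB97M-V/def2-TZVP//B3LYP-D3(BJ)/def2-SVP in the gas phase came out 0.7 kcal/mol too high, which counts as a hit. Across the whole step there is a reaction energy in electronic energy between the separate, relaxed molecules of the two sides at ωB97M-V/def2-TZVP//B3LYP-D3(BJ)/def2-SVP in the gas phase that comes to -48.4 kcal/mol. On that quantity, the blind forecast of -38.0 kcal/mol for the reaction energy in electronic energy between the separate, relaxed molecules of the two sides at ωB97M-V/def2-TZVP//B3LYP-D3(BJ)/def2-SVP in the gas phase came out 10.4 kcal/mol too high.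

The same saddle point can be quoted in other kinds of energy. As a start, going from electronic energy to electronic energy with zero-point energy at B3LYP-D3(BJ)/def2-SVP in the gas phase raises the barrier, counted from the separated molecules, by 2.2 kcal/mol. The enthalpy of activation is the difference in enthalpy between the transition state and the chosen starting point, that is, the electronic energy with the zero-point and thermal terms added. For this step, going from electronic energy to enthalpy at B3LYP-D3(BJ)/def2-SVP in the gas phase raises the barrier, counted from the separated molecules, by 1.1 kcal/mol. The next kind is the free energy, where going from electronic energy to free energy (harmonic, 1 atm) at B3LYP-D3(BJ)/def2-SVP in the gas phase raises the barrier, counted from the separated molecules, by 16.4 kcal/mol. With the other treatment of the low modes, going from electronic energy to free energy (low modes after Grimme, 1 atm) at B3LYP-D3(BJ)/def2-SVP in the gas phase raises the barrier, counted from the separated molecules, by 16.3 kcal/mol. A change of the standard state leads to a barrier in free energy (harmonic, 1 M) above the separated molecules at ωB97M-V/def2-TZVP//B3LYP-D3(BJ)/def2-SVP in the gas phase that comes to 29.8 kcal/mol.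

There remains the starting point of the count. The two partners form a complex on their way to the saddle point, and from it the computed climb is a barrier in electronic energy above the complex of the two partners at ωB97M-V/def2-TZVP//B3LYP-D3(BJ)/def2-SVP in the gas phase that comes to 17.6 kcal/mol. In free energy the same zero yields a barrier in free energy (harmonic, 1 M) above the complex of the two partners at ωB97M-V/def2-TZVP//B3LYP-D3(BJ)/def2-SVP in the gas phase that comes to 21.6 kcal/mol.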